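`CO[B:3](OC)[CH2:4][C:2]#[C:7]c1ccncc1.[CH2:8]=[O:9]`

Which bonds have to be made, and which broken, at C7, C8, B3, O9 and C4 in `CO[B:3](OC)[CH2:4][C:2]#[C:7]c1ccncc1.[CH2:8]=[O:9]>>CO[B:3](OC)[O:9][CH2:8][C:7](c1ccncc1)=[C:2]=[CH2:4]`? As drawn, from left to right, this step is a propargylboration of an aldehyde, in which the far end of the triple bond takes the carbonyl carbon over a ring of six.

Start on the left of the arrow. What are you looking at? One molecule, `CO[B:3]([CH2:4][C:2]#[C:7]c1ccncc1)OC`, is a boronic ester: B3 carries two methoxy groups and the methylene carbon C4. From C4 the chain runs on to C2, and C2 is triple-bonded to C7, which carries a pyridine ring through the ring carbon opposite the nitrogen. The other molecule, `[CH2:8]=[O:9]`, is formaldehyde: C8 holds two hydrogens and a double bond to O9.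

And on the right of the arrow? You find one molecule, `[CH2:4]=[C:2]=[C:7]([CH2:8][O:9][B:3](OC)OC)c1ccncc1`, which is an allene and a borate ester at once. C4, C2 and C7 make up the allene, with C2 in the middle and C4 as a methylene end. C7 is bonded to three carbons: C2, C8 and a carbon of the pyridine ring. C8 is bonded to O9, and O9 to B3, which has three oxygens on it, counting those of the two methoxy groups.

What is new? C7-C8 forms, and B3-O9 forms. What is gone? C4-B3 breaks, and C4 has no bond to boron on the product side. Now look at the bonds in between. C2-C4 rises to a double bond, C7-C2 drops to a double bond, and O9-C8 drops to a single bond.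

A reaction energy is the difference between the separate, relaxed molecules of the two sides; all energies are electronic energies in the gas phase; both levels are run on one set of geometries, from B3LYP-D3(BJ)/def2-SVP. At M06-2X/def2-TZVP this step's reaction energy is -49.7 kcal/mol; at ωB97M-V/def2-TZVP it is -48.1 kcal/mol; that is a shift of +1.6 kcal/mol. Among the 34 steps counted for this class, the shift has a median of +1.7 kcal/mol, eight of ten from +1.4 kcal/mol to +2.3 kcal/mol; among those counted, this step lies inside that span. For a further step of this class, add 1.7 kcal/mol to the value at M06-2X/def2-TZVP, and the result estimates that step's reaction energy at ωB97M-V/def2-TZVP, give or take 0.6 kcal/mol (how far that span reaches from its median); what the margin covers is the shift's spread among the counted steps, not the error of either level. This step by the rule: -49.7 kcal/mol plus 1.7 kcal/mol comes to -48.0 kcal/mol; at ωB97M-V/def2-TZVP the calculation gives -48.1 kcal/mol; the difference, 0.1 kcal/mol, is inside the margin.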